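What does the step `F[C@@H](C[C:9](=[CH2:8])C(OCC)=O)C(=O)OCC.C1CCCC[CH:3]1>>[C@H](C[C:9]([CH2:8][CH:3]1CCCCC1)C(=O)OCC)(C(OCC)=O)F` demand in bonds, and how high is its barrier?

In the substrate, C9 carries an ester group and a methylene link, and it is double-bonded to C8. C8 carries two hydrogens and no other group. The methylene link joins C9 to a carbon that bears fluorine and a second ester group, and that carbon lies two bonds from C9. In the cyclohexyl radical, C3 is a ring carbon with one hydrogen, flanked by two ring methylene groups.

Between reactants and product, C8-C3 forms and C8-C9 turns into a single bond. No bond is drawn breaking, and in the product the radical carbon is C9, which keeps its ester group. The drawing shows an attack of a carbon radical at the methylene end of an alkene that bears a carbonyl group.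

Four questions are open. How long is C8-C3 in the transition state? How far has C8-C9 stretched there? What is the barrier? Where does the product lie in energy?

The double bond of the substrate appears with C8-C9 of length 1.33 Å at the path's reactant end. The two bonds of interest appear with a C8-C3 separation of 2.33 Å at the transition state and C8-C9 measuring 1.35 Å at the saddle point. The new bond and its neighbour appear with C8-C3 of length 1.55 Å at the product end and C8-C9 measuring 1.49 Å at the path's product end.

Now the energies: the measure is gas-phase free energy (298 K, 1 atm, low modes after Grimme), from the two partners' complex. Behind geometries and energies stands OrbMol v2, a neural network potential. For this addition, the computation yields a barrier that comes to 5.1 kcal/mol. For the step as a whole, it has a reaction energy of -24.1 kcal/mol from one end of the path to the other. Just one starting arrangement and conformer of the partners was followed. The potential aims to copy ωB97M-V with def2-TZVPD.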